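What could the forecaster see, and what was hidden from it? It saw the two drawn structures, the bonds that change, the method and the medium; it saw no energy, no distance and no bond order. The starting material is `CC1(C)O[C:7](C)(C)[CH:1]1[OH:6]`, a ring of four atoms built from one oxygen and three carbons, with a hydroxyl group on C1 and two methyl groups on C7. The product is `CC(C)(O[CH:7](C)C)[CH:1]=[O:6]`, an open chain with an aldehyde group at C1. Reading one against the other, C7-C1 breaks, O6-H6 breaks and C7-H6 forms. The reacting atoms O6, H6, C7 and C1 make a ring of four atoms at the transition state.

How did the reasoning run from there? The forecaster reasoned that a four-centre hydrogen shift joined to a carbon-carbon cleavage should be costly because overlap would be poor. It expected the opening of the small ring to take part of that cost away. The forecaster thought that the methyl groups and the ring oxygen on C7 would support that carbon as its bond to C1 stretched. The barrier was therefore expected to stay high but reduced. The forecaster argued that C7-C1 should be stretched a long way at the saddle point, since C7 would have to be freed before it could accept H6. It expected O6-H6 to be only moderately extended. Weighing an advanced cleavage against an unfinished hydrogen shift, the forecaster judged that the transition state would be central.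

What has to be known to start with? The geometry of the breaking ring bond. The optimised structures show a C7-C1 distance of 1.56 Å at the reactant end of the path and a C7-C1 distance of 1.92 Å at the transition state. On this distance, the forecast of 2.10 Å for C7-C1 was 0.18 Å too long. Next comes the hydroxyl bond, for which the calculation has an O6-H6 distance of 0.97 Å at the reactant end of the path and an O6-H6 distance of 1.33 Å at the transition state. The forecast of 1.30 Å for O6-H6 was 0.03 Å too short, which counts as a hit. The new bond to hydrogen appears with a C7-H6 distance of 1.52 Å, set against a C7-H6 distance of 1.11 Å at the product end of the path.

Which motion carries the molecule over the saddle point? The vibrational analysis finds a single imaginary frequency of 1975i cm-1. Within that mode, C7-H6 makes up 56% of the stretching of the three forming and breaking bonds in the imaginary mode, and O6-H6 makes up 43% of the stretching of the three forming and breaking bonds in the imaginary mode.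

How high is the saddle point? A convention is needed here: unless something else is named, an energy here is an electronic energy at ωB97M-V/def2-TZVP on geometries from B3LYP-D3(BJ)/def2-SVP in the gas phase, and a barrier is counted from the minimum at the reactant end of the path. The climb comes out as a barrier in electronic energy above the minimum at the reactant end of the path at ωB97M-V/def2-TZVP//B3LYP-D3(BJ)/def2-SVP in the gas phase that comes to 81.3 kcal/mol. As to that height, the blind forecast of 52.0 kcal/mol for the barrier in electronic energy above the minimum at the reactant end of the path at ωB97M-V/def2-TZVP//B3LYP-D3(BJ)/def2-SVP in the gas phase was 29.3 kcal/mol too low. Between the two ends, the computed path has a -1.6 kcal/mol reaction energy in electronic energy between the minima at the two ends of the path at ωB97M-V/def2-TZVP//B3LYP-D3(BJ)/def2-SVP in the gas phase.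

How far has each bond come at the top? A word on the measures: the charges are IAO charges and the bond orders are of Wiberg's kind, in the IAO basis, at B3LYP-D3(BJ)/def2-SVP. Bond by bond, C7-H6 has made 19% of its change in bond order at the transition state, O6-H6 has made 72% of its change in bond order, and C7-C1 has made 52% of its change in bond order. Over the set, the three forming and breaking bonds have made 48% of their change in bond order on average. Regarding the place of the saddle point on the path, the blind forecast that the transition state would be central holds: the transition state is central.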